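Both members share one skeleton, drawn for the hydroxy member as `C/[CH:3]=[N:5]\[C:1](O)=[C:9](/C)O` and for the methyl member as `C/[CH:3]=[N:5]\[C:1](C)=[C:9](/C)O`. The chain runs from C3 over N5 and C1 to C9. C3 bears a hydrogen and a methyl group, and C9 bears a methyl and a hydroxy group in either case. The one position that varies is C1, the carbon between N5 and C9, which carries a hydroxy group in one member and a methyl group in the other. C1 gains and gives up no bonding partner, but it is an end of two of the bonds that change. In the drawn products, `C[CH:3]1[N:5]=[C:1](O)[C:9]1(C)O` and `C[C:1]1=[N:5][CH:3](C)[C:9]1(C)O`, C9-C3 forms and closes a ring of four atoms, C1-C9 drops to a single bond, C1-N5 rises to a double bond, and C3-N5 drops to a single bond.

The forecaster reasoned that the closure would be polar, with C9 as the nucleophilic end and C3 as the electrophilic end. It reasoned that the lone pair of a hydroxy oxygen on C1 would push density toward C9. The forecaster argued that the same group should stabilise the growing double-bond character between N5 and C1 in an amide-like way. A methyl group was expected to offer neither advantage. The forecaster thought that extra conjugation in the hydroxy reactant would cancel part of the gain. On balance it expected the hydroxy member to have the lower barrier, and it expected the margin to be a modest one.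

For every energy below, the level is B3LYP-D3/TZVP in the gas phase and the energies are given in electronic energy, unless something else is named; a barrier is counted from the reactant as the data set optimised it on its own. The energies are the RGD1 data set's own, at B3LYP-D3/TZVP; the set assigned each saddle point to its reaction with a trained classifier and reports no path followed from any of them at a DFT level; bond orders and charges are ours, at B3LYP-D3(BJ)/def2-SVP on the data set's geometries. On which member stands where: the blind forecast that the hydroxy member would have the lower barrier holds: the barrier in electronic energy at B3LYP-D3/TZVP in the gas phase (above the reactant as the data set optimised it on its own) for the hydroxy member, 30.0 kcal/mol, is lower than that for the methyl member, 38.2 kcal/mol. As for the size of the difference, the blind forecast of 2.0 kcal/mol for the gap by which the hydroxy member would lie below the other, both barriers taken in electronic energy at B3LYP-D3/TZVP in the gas phase (above the reactant as the data set optimised it on its own), came out 6.2 kcal/mol too small. Set as one figure, the barrier in electronic energy at B3LYP-D3/TZVP in the gas phase (above the reactant as the data set optimised it on its own) of the hydroxy member lies 8.2 kcal/mol below that of the methyl member.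

The two saddle points can now be set side by side, each with its four reacting atoms in a ring. The bond to ask about at once is the new one, and the optimised structures show that C9-C3 at the transition state of the hydroxy member, 2.24 Å, is longer than that bond at the transition state of the methyl member, 2.19 Å. On the position of each saddle point, the transition state of the hydroxy member is early, whereas the transition state of the methyl member is central.

For the charges, the charges are IAO charges and the bond orders are of Wiberg's kind, in the IAO basis, at B3LYP-D3(BJ)/def2-SVP on the data set's geometries. At the imine carbon, the charge on C3 at the transition state of the methyl member, -0.01 e, and that at the transition state of the hydroxy member, 0.01 e, are about the same. The enol carbon carries a charge of 0.14 e on C9 at the transition state of the hydroxy member, beside a charge of 0.16 e on C9 at the transition state of the methyl member.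

What remains is the energy between the two sides of each step: the reaction energy in electronic energy at B3LYP-D3/TZVP in the gas phase (between the molecules of the two sides, each as the data set optimised it on its own) for the hydroxy member, -3.7 kcal/mol, is lower than that for the methyl member, 4.7 kcal/mol.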